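A: The problem as set. Take the step `[H]/N=[C:4]([C:3](C)=O)/[CH:8]=[CH:7]\[CH3:9]>>C[CH:3]=O.N=[C:4]=[CH:8][CH:7]=[CH2:9]`. How high is the barrier above the reactant, and what are the C3-H9, C9-H9 and C3-C4 distances at the transition state? The convention for the answer comes next.

The saddle point and the energies are the RGD1 data set's: electronic energies at B3LYP-D3/TZVP in the gas phase, each side as the set optimised it, each molecule on its own. The set assigned the saddle point to this reaction with a trained classifier and reports no path followed from it at a DFT level. Bond orders (Wiberg, IAO basis) and IAO charges are ours, at B3LYP-D3(BJ)/def2-SVP on the set's geometries.

B: Begin with the drawn structures. Which bonds change?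

A: In the reactant H9 sits on the methyl carbon C9, and the acetyl carbon C3 is bonded to the imine carbon C4. In the products the former H9 is on C3, giving `C[CH:3]=O`, and what remains is `[CH2:9]=[CH:7][CH:8]=[C:4]=N`. C3-H9 forms. C9-H9 breaks and C3-C4 breaks. The reacting atoms H9, C9, C7, C8, C4 and C3 make a ring of six at the transition state.

B: What would one say about the height from the structures alone?

A: The forecaster reasoned that the hydrogen lands on a carbon that is giving up a sigma bond, not on a pi terminus. It reasoned that releasing an aldehyde in this manner should cost well above an ordinary retro-ene step. Some relief was expected from the allylic position of H9 and from new conjugation in the product. The forecaster thought that the reactant's own conjugation would be given up in exchange.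

B: And the geometry?

A: The forecaster expected a late saddle point. It argued that the acyl fragment should be substantially released before its carbon could accept H9, so C3-C4 should be strongly stretched. The hydrogen was expected roughly between its two carbons or slightly beyond.

B: Now the computed energies.

A: The calculation gives a barrier of 61.7 kcal/mol above the reactant. On the height: the blind forecast of 80.0 kcal/mol for the barrier lies 18.3 kcal/mol over the calculated value. The two sides differ by a 30.2 kcal/mol reaction energy. The way back has a 31.4 kcal/mol reverse barrier above the separate products.

B: And the three distances?

A: The optimised saddle point shows C3-H9 at 1.33 Å and C9-H9 at 1.44 Å and C3-C4 at 2.14 Å at the transition state. For the breaking bond to hydrogen, the forecast of 1.40 Å for C9-H9 is 0.04 Å shorter than the calculated value and counts as a hit. The forecast of 2.15 Å for C3-C4 is 0.01 Å longer than the calculated value and counts as a hit.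

B: How far have the bonds changed there?

A: In bond order, the three forming and breaking bonds have made 59% of their change in bond order on average.

In short: a barrier of 61.7 kcal/mol above the reactant at B3LYP-D3/TZVP; C3-H9 at 1.33 Å and C9-H9 at 1.44 Å and C3-C4 at 2.14 Å at the transition state.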